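`C[C:4](=[CH2:6])/[C:8](c1ccccc1)=[CH:2]\[CH3:9]`

Start with what hangs on the chain. The phenyl group sits on C8, in the middle, and a methyl group sits next door on C4. At one end is the methyl carbon C9, which carries H9 and is attached to C2. At the other end is the methylene carbon C6, doubly bonded to C4.

The reaction as drawn is `C[C:4](=[CH2:6])/[C:8](c1ccccc1)=[CH:2]\[CH3:9]>>C/[C:4]([CH3:6])=[C:8](\c1ccccc1)[CH:2]=[CH2:9]`.

As drawn, from left to right, this step is a [1,5]-sigmatropic hydrogen shift.

H9-C9 breaks and H9-C6 forms. C9-C2 and C8-C4 each rise to a double bond, while C2-C8 and C4-C6 each drop to a single bond. That leaves two methyl groups on C4, with the phenyl group still on C8.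

The forecaster reasoned that the two sides would be closely matched. It thought total alkyl substitution would be the same on both sides. The forecaster expected a small gain from gathering the substituents on one double bond, and it expected some loss of conjugation from a phenyl group twisted out of the diene plane. The forecaster concluded that the step would be close to thermoneutral and slightly downhill.

The forecaster argued that the shift would be costly, with the hydrogen shared between two carbons. It thought the chain would have to take a cisoid shape about C8-C4. It reasoned that the groups on C8 and C4 would get in each other's way there, and that the phenyl group would offer some help to the saddle point. It expected these two effects to push the barrier in opposite directions.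

Time for numbers: here the level is ωB97M-V/def2-TZVP//B3LYP-D3(BJ)/def2-SVP in the gas phase, energies are told in electronic energy and a barrier is measured from the reactant at its lowest located minimum, save where something else is named. The calculation gives a 39.5 kcal/mol barrier in electronic energy above the reactant at its lowest located minimum at ωB97M-V/def2-TZVP//B3LYP-D3(BJ)/def2-SVP in the gas phase.

The blind forecast of 36.0 kcal/mol for the barrier in electronic energy above the reactant at its lowest located minimum at ωB97M-V/def2-TZVP//B3LYP-D3(BJ)/def2-SVP in the gas phase came out 3.5 kcal/mol too low.

Where does the count start? The end of the path offers a second starting point. Counted from there, the saddle point stands at a 39.5 kcal/mol barrier in electronic energy above the minimum at the reactant end of the path at ωB97M-V/def2-TZVP//B3LYP-D3(BJ)/def2-SVP in the gas phase.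

Now the level of theory. Keeping the structures of the saddle point and of the minima on both sides as B3LYP-D3(BJ)/def2-SVP gave them, the barrier in electronic energy above the reactant at its lowest located minimum in the gas phase is 35.3 kcal/mol at B3LYP-D3(BJ)/def2-SVP, 37.0 kcal/mol at B3LYP-D3(BJ)/6-31G(d), 39.2 kcal/mol at M06-2X/def2-TZVP, 38.8 kcal/mol at ωB97X-D/6-311+G(d,p) and 39.5 kcal/mol at ωB97M-V/def2-TZVP. Set against the level that supplied the geometries, from B3LYP-D3(BJ)/def2-SVP to B3LYP-D3(BJ)/6-31G(d)//B3LYP-D3(BJ)/def2-SVP the barrier, counted from the reactant at its lowest located minimum, rises by 1.7 kcal/mol; both barriers are in electronic energy in the gas phase. Next, from B3LYP-D3(BJ)/def2-SVP to M06-2X/def2-TZVP//B3LYP-D3(BJ)/def2-SVP the barrier, counted from the reactant at its lowest located minimum, rises by 3.9 kcal/mol; both barriers are in electronic energy in the gas phase. Finally, from B3LYP-D3(BJ)/def2-SVP to ωB97X-D/6-311+G(d,p)//B3LYP-D3(BJ)/def2-SVP the barrier, counted from the reactant at its lowest located minimum, rises by 3.5 kcal/mol; both barriers are in electronic energy in the gas phase.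

Where does the step lead? The path has a reaction energy of 2.3 kcal/mol in electronic energy between the minima at the two ends of the path at ωB97M-V/def2-TZVP//B3LYP-D3(BJ)/def2-SVP in the gas phase. It also has a reaction energy of 2.5 kcal/mol in electronic energy between the minima at the two ends of the path at B3LYP-D3(BJ)/def2-SVP in the gas phase. The step shows a reaction energy of 0.1 kcal/mol in electronic energy between the reactant and the product, each at its lowest located minimum at ωB97M-V/def2-TZVP//B3LYP-D3(BJ)/def2-SVP in the gas phase.

The blind forecast of -1.0 kcal/mol for the reaction energy in electronic energy between the reactant and the product, each at its lowest located minimum at ωB97M-V/def2-TZVP//B3LYP-D3(BJ)/def2-SVP in the gas phase came out 1.1 kcal/mol too low, which counts as a hit.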